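When the two molecules of this step join into a four-membered ring, does one of the new ring bonds run ahead of the other, and by how far? The reaction as drawn is `O=[C:9]=[C:6](F)F.N#CC[C:3]#[C:7]C(F)(F)F>>N#CC[C:3]1=[C:7](C(F)(F)F)[C:9](=O)[C:6]1(F)F`. As drawn, from left to right, this step is a [2+2] cycloaddition of a ketene with an alkyne to a cyclobutenone. Partner A is `O=[C:9]=[C:6](F)F`, which bears C6 and C9, and partner B is `N#CC[C:3]#[C:7]C(F)(F)F`, which bears C3 and C7.

Reading the structures, C9 of partner A carries the oxygen atom and is doubly bonded to C6, which carries two fluorine atoms. In partner B, C3 and C7 share the triple bond; C7 carries the trifluoromethyl group, and C3 carries a methylene group that ends in the cyano group. Two bonds form, C6-C3 and C9-C7. C6-C9 drops to a single bond, and the drawn product has C7-C3 as a double bond. Each partner thus brings two unlike carbon atoms to the ring. Do both new bonds take shape at one pace, or does one of them open the way? Which partner gives up electrons? What does it cost to bend each partner into shape?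

The optimised saddle point has C6-C3 at 2.82 Å and C9-C7 at 1.98 Å at the transition state. Once the ring has closed, the same bonds show C6-C3 measuring 1.53 Å at the product end of the path and C9-C7 measuring 1.51 Å. Bond orders are Wiberg bond orders in the IAO basis and charges are IAO charges, at B3LYP-D3(BJ)/def2-SVP. How far has each new bond come at the saddle point? C9-C7 has made 34% of its change in bond order at the transition state, while C6-C3 has made 10% of its change in bond order. The two bonds that give up order stand at a C6-C9 bond order of 1.45 and a C7-C3 bond order of 2.45. Along the path C9-C7 changes before C6-C3. The path runs in two stages through a single transition state, with no minimum between them. The two forming bonds have made 22% of their change in bond order on average at the transition state, and the transition state is early.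

Now the flow of electrons between the partners. Partner B has given up 0.13 e of charge at the transition state, and partner A has taken up 0.13 e of charge at the transition state. The frontier orbitals bear on the same question: the gap from the HOMO of partner B to the LUMO of partner A at B3LYP-D3(BJ)/def2-SVP, 6.1 eV, is larger than the gap from the HOMO of partner A to the LUMO of partner B at B3LYP-D3(BJ)/def2-SVP, 5.8 eV.

How high is the climb to this saddle point? Unless something else is named, an energy here is an electronic energy at ωB97X-D/def2-SVP on geometries from B3LYP-D3(BJ)/def2-SVP in the gas phase and a barrier is counted from the separated molecules. The calculation gives a barrier of 10.6 kcal/mol at ωB97X-D/def2-SVP//B3LYP-D3(BJ)/def2-SVP in the gas phase, in electronic energy, above the separated molecules. The price of bending each partner is available at a different level of theory, named in each statement that follows. The electronic distortion energy of partner B at B3LYP-D3(BJ)/def2-SVP in the gas phase, 4.6 kcal/mol, is smaller than that of partner A, 12.5 kcal/mol. The 12.5 kcal/mol of electronic energy to distort partner A, the 4.6 kcal/mol of electronic energy to distort partner B and the electronic interaction energy of -10.8 kcal/mol between them add up to the barrier of 6.3 kcal/mol in electronic energy above the separated molecules at B3LYP-D3(BJ)/def2-SVP in the gas phase.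

Where does the step end? The cyclobutenone lies at a reaction energy of -80.5 kcal/mol at ωB97X-D/def2-SVP//B3LYP-D3(BJ)/def2-SVP in the gas phase, in electronic energy, between the separate, relaxed molecules of the two sides.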